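Look at the reactant, `[CH2:10]=[CH:4][CH2:3][O:9][c:8]1[cH:6][cH:11][c:5](N(C)C)[cH:7][cH:13]1`, before you think about any energy. You have a six-membered carbon ring that carries two groups at opposite positions. C5 holds a dimethylamino group. C8 holds the ether oxygen O9, and O9 is bonded to the methylene carbon C3 of an allyl chain that runs on through C4 to the terminal carbon C10. Next to C8 in the ring sit C6 and C13, each with one hydrogen.

Now look at the product, `[CH2:3]=[CH:4][CH2:10][C@H:6]1[CH:11]=[C:5](N(C)C)[CH:7]=[CH:13][C:8]1=[O:9]`. What has happened? C6-C10 forms and O9-C3 breaks. C8-O9 rises to a double bond, and so does C3-C4, while C4-C10 drops to a single bond. C6 now carries both its hydrogen and the allyl chain, so it is a stereocentre as drawn. Here is the whole step with its labels: `CN(C)[c:5]1[cH:11][cH:6][c:8]([O:9][CH2:3][CH:4]=[CH2:10])[cH:13][cH:7]1>>CN(C)[C:5]1=[CH:11][C@H:6]([CH2:10][CH:4]=[CH2:3])[C:8](=[O:9])[CH:13]=[CH:7]1`.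

Which atoms make up the ring at the saddle point? O9, C3, C4, C10, C6 and C8, six atoms, and the calculation finds them in a chair. Bonds elsewhere in the carbon ring change as well.

How high is the climb, and what does the number depend on? You need a convention at this point: unless something else is named, an energy here is an electronic energy at B3LYP-D3(BJ)/def2-SVP in the gas phase, and a barrier is counted from the reactant at its lowest located minimum. The optimised structures yield a barrier in electronic energy above the reactant at its lowest located minimum at B3LYP-D3(BJ)/def2-SVP in the gas phase that comes to 33.0 kcal/mol. For the two sides of the step the same calculation delivers a 9.2 kcal/mol reaction energy in electronic energy between the separate, relaxed molecules of the two sides at B3LYP-D3(BJ)/def2-SVP in the gas phase.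

What do other levels say for these same optimised structures? Take them one name after another. Keeping the name and changing the basis set, you get a barrier in electronic energy above the reactant at its lowest located minimum at B3LYP-D3(BJ)/def2-TZVP//B3LYP-D3(BJ)/def2-SVP in the gas phase that comes to 30.7 kcal/mol. As for the shift, going from B3LYP-D3(BJ)/def2-SVP to B3LYP-D3(BJ)/def2-TZVP//B3LYP-D3(BJ)/def2-SVP, in electronic energy in the gas phase, lowers the barrier, counted from the reactant at its lowest located minimum, by 2.3 kcal/mol.

Next name. Single points here return a barrier in electronic energy above the reactant at its lowest located minimum at M06-2X/6-31G(d)//B3LYP-D3(BJ)/def2-SVP in the gas phase that comes to 41.3 kcal/mol. Against the geometry's own level, going from B3LYP-D3(BJ)/def2-SVP to M06-2X/6-31G(d)//B3LYP-D3(BJ)/def2-SVP, in electronic energy in the gas phase, raises the barrier, counted from the reactant at its lowest located minimum, by 8.3 kcal/mol. With the other basis set under that name, the result is a barrier in electronic energy above the reactant at its lowest located minimum at M06-2X/def2-TZVP//B3LYP-D3(BJ)/def2-SVP in the gas phase that comes to 40.9 kcal/mol. Here, going from B3LYP-D3(BJ)/def2-SVP to M06-2X/def2-TZVP//B3LYP-D3(BJ)/def2-SVP, in electronic energy in the gas phase, raises the barrier, counted from the reactant at its lowest located minimum, by 7.9 kcal/mol.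

Two names remain. For one of them, going from B3LYP-D3(BJ)/def2-SVP to ωB97M-V/def2-TZVP//B3LYP-D3(BJ)/def2-SVP, in electronic energy in the gas phase, raises the barrier, counted from the reactant at its lowest located minimum, by 6.6 kcal/mol. For the other, going from B3LYP-D3(BJ)/def2-SVP to ωB97X-D/6-311+G(d,p)//B3LYP-D3(BJ)/def2-SVP, in electronic energy in the gas phase, raises the barrier, counted from the reactant at its lowest located minimum, by 4.8 kcal/mol.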